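`Clc1ccc([C@H:3]2[CH:2]=[CH:6][CH2:9][CH:5]=[CH:10]2)cc1`

The reacting atoms sit in a six-membered carbon ring that bears one substituent, a para-chlorophenyl group, on C3. C3 carries that group and a single hydrogen, H3. Across the ring stands C9, a methylene carbon with two hydrogens, one of them named H9. C3 and C9 are linked by two paths of three bonds each: through C2 and C6 on one side, through C10 and C5 on the other. Each path holds one double bond as drawn, C2-C6 on the first and C5-C10 on the second. The chlorine stands on the other ring, at the carbon opposite the one bonded to C3.

The reaction as drawn is `Clc1ccc([C@H:3]2[CH:2]=[CH:6][CH2:9][CH:5]=[CH:10]2)cc1>>Clc1ccc(-[c:3]2[cH:2][cH:6][cH:9][cH:5][cH:10]2)cc1.[H][H]`. The right-hand side holds a chlorobiphenyl and a molecule of dihydrogen, and no other reagent appears on either side. Two bonds break in this step, C3-H3 and C9-H9, and one forms, H3-H9. The two departing hydrogens end up bonded to each other, so neither is passed to another molecule. The second hydrogen on C9 stays in place, and C9 ends as a ring carbon with one hydrogen. The ring bonds answer to this loss. C3-C2, C3-C10, C6-C9 and C9-C5 are drawn as single bonds in the reactant and gain double-bond character. C2-C6 and C5-C10 start as double bonds and end as bonds of the benzene ring. C3 keeps its bond to the chlorophenyl ring, and that bond now joins two benzene rings. The carbon-chlorine bond stands outside the changes. What the structures leave open is the height of the barrier for this loss of dihydrogen.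

Each number in a solvent rests on single points at the gas-phase geometries, in electronic energy at B3LYP-D3(BJ)/def2-SVP, and is set against the gas phase; the barrier is counted from the minimum at the reactant end of the path; up to 0.5 kcal/mol counts as about the same. For this step the calculation finds a barrier of 45.2 kcal/mol in the gas phase. In acetonitrile the barrier moves down 0.3 (conductor-like model) and down 0.1 (SMD), in toluene down 0.2 and up 0.1, in kcal/mol: all four lie within 0.5 and count as about the same as in the gas phase. Charges are IAO charges. The named atoms are the ring carbons C2, C3, C5, C6, C9 and C10 and the hydrogens H3 and H9; at them C3-H3 and C9-H9 break, H3-H9 forms, and the bonds between the ring carbons change order. The named atoms bear 0.34 e less charge, whatever its sign, at the transition state than at the reactant end of the path. Take the 7,221 steps computed alike whose named atoms bear over 0.10 e less charge, signs aside, at the transition state: in every 100 of them acetonitrile in the conductor-like model lowers the barrier in 31, leaves it about the same in 37 and raises it in 32; this step is among the 37 with about the same barrier; in SMD acetonitrile leaves this step's barrier about the same.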